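The forecaster could see the structures and the bonds that change, along with the level, the medium and what was asked, and it could see no number of the calculation. Here is the step as drawn: `C[C:5](=[CH2:2])[C:4](F)=[CH2:3].C1CC([CH:8]=[O:9])C1>>C[C:5]1=[C:4](F)[CH2:3][C@H:8](C2CCC2)[O:9][CH2:2]1`. The step drawn here, read from left to right, is a hetero-Diels-Alder reaction of a diene with a heterodienophile. Partner A is `[CH2:2]=[C:5](C)[C:4](=[CH2:3])F`, which bears C2, C3, C4 and C5, and partner B is `[O:9]=[CH:8]C1CCC1`, which bears C8 and O9.

Reading the labels: C2 and C3 are the two methylene ends of partner A, C4 carries the fluorine and C5 carries the methyl group. In partner B, C8 is the aldehyde carbon, carrying the cyclobutyl group, and O9 is the carbonyl oxygen. Two bonds form, C3-C8 and C2-O9, and the product is a ring of six atoms: O9, C2, C5, C4, C3 and C8. In the drawing C4-C5 rises to a double bond, while C3-C4 drops to a single bond, and so do C5-C2 and C8-O9.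

The forecaster reasoned that nothing in this pair was strongly activated. It argued that the aldehyde had no electron-withdrawing group on its carbon and that no catalyst was present. It thought that the fluorine's inductive pull should partly offset the donating methyl group on the diene. The forecaster expected the free energy barrier to stand above the electronic one because two molecules would be joined into one ordered cyclic arrangement. From all this it inferred a figure for the barrier.

The forecaster judged C8 to be the more electrophilic end of the carbonyl group. It reasoned that oxygen would be the less reactive end toward the diene and that the methyl-bearing end of the diene would be the more nucleophilic. It concluded that C3-C8 should be the more advanced bond and that C2-O9 should lag. It expected a distance for each, with C3-C8 the shorter of the two. It pictured both bonds as still extended and the ring as only partly closed, and it concluded that the transition state should be central.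

Now the calculation. Along the path the bonds change in one stage, and the saddle point has a single imaginary frequency of 545i cm-1. Energies are given in free energy (low modes after Grimme, 1 M) at B3LYP-D3(BJ)/def2-TZVP//B3LYP-D3(BJ)/def2-SVP in the gas phase and a barrier is counted from the separated molecules, unless something else is named. The transition state computed for this step is the exo one. First comes a 20.4 kcal/mol barrier at B3LYP-D3(BJ)/def2-SVP in the gas phase, in electronic energy, above the separated molecules. Then comes a 36.8 kcal/mol barrier at B3LYP-D3(BJ)/def2-TZVP//B3LYP-D3(BJ)/def2-SVP in the gas phase, in free energy (low modes after Grimme, 1 M), above the separated molecules, and the blind forecast of 33.0 kcal/mol for the barrier in free energy (low modes after Grimme, 1 M) above the separated molecules at B3LYP-D3(BJ)/def2-TZVP//B3LYP-D3(BJ)/def2-SVP in the gas phase turned out 3.8 kcal/mol too low. For the step as a whole the calculation has a reaction energy of -4.2 kcal/mol at B3LYP-D3(BJ)/def2-TZVP//B3LYP-D3(BJ)/def2-SVP in the gas phase, in free energy (low modes after Grimme, 1 M), between the separate, relaxed molecules of the two sides.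

Next question: what do the partners pay to reach that geometry? The electronic distortion energy of partner B at B3LYP-D3(BJ)/def2-SVP in the gas phase, 14.5 kcal/mol, is smaller than that of partner A, 26.2 kcal/mol. Against that stands an electronic interaction energy of -20.4 kcal/mol between the two distorted partners at the transition state at B3LYP-D3(BJ)/def2-SVP in the gas phase. The two frontier gaps are a gap of 5.7 eV from the HOMO of partner A to the LUMO of partner B at B3LYP-D3(BJ)/def2-SVP and a gap of 5.9 eV from the HOMO of partner B to the LUMO of partner A at B3LYP-D3(BJ)/def2-SVP.

Now the geometry, one forming bond at a time. The calculation places the atoms at a C3-C8 distance of 2.04 Å at the transition state; the forecast of 2.10 Å for C3-C8 turned out 0.06 Å too long, which counts as a hit. On the oxygen side the optimised structure has a C2-O9 distance of 2.04 Å, and the forecast of 2.30 Å for C2-O9 turned out 0.26 Å too long. The path ends with a C3-C8 distance of 1.53 Å at the product end of the path and a C2-O9 distance of 1.41 Å. Back at the saddle point, of the stretching of the two forming bonds in the imaginary mode, C3-C8 makes up 63%.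

The bond orders are of Wiberg's kind, in the IAO basis and the charges are IAO charges, at B3LYP-D3(BJ)/def2-SVP. Between the partners, partner A has given up 0.21 e of charge at the transition state, and partner B has taken up 0.21 e of charge at the transition state. The forming bonds carry a bond order of 0.48 for C3-C8 at the transition state and a bond order of 0.35 for C2-O9. Inside partner A I note a bond order of 1.34 for C4-C5, a bond order of 1.37 for C3-C4 and a bond order of 1.46 for C5-C2. The carbonyl bond of partner B stands at a bond order of 1.43 for C8-O9. On how far the new bonds have come, C3-C8 has covered 49% of the way to its product bond order, and C2-O9 has covered 36% of the way to its product bond order. The two forming bonds have made 42% of their change in bond order on average. The blind forecast that the transition state would be central holds: the transition state is central. With the geometries unchanged, a better level, ωB97M-V/def2-TZVP, gives this step a reaction energy of -11.5 kcal/mol in free energy.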